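Start with what the forecaster could see, and what it could not. It had the structures, the bonds that change, the level and the medium, and it had no number of the calculation at all. You get the same view: `C[C:6](C)=[C:1](N)/[C:3](N)=[CH:8]/C>>C[C:6]1(C)[C:1](N)=[C:3](N)[CH:8]1C`. What can you read off that? The open chain runs C6, C1, C3, C8, with double bonds drawn at C1-C6 and C3-C8. C6 bears two methyl groups, C8 bears one methyl group and a hydrogen, and C1 and C3 each bear an amino group. On the right, C6-C8 is a new bond that closes a ring of four carbon atoms. C1-C3 rises to a double bond, and C1-C6 and C3-C8 each drop to a single bond. One bond forms and none breaks.

What would somebody expect from this alone? The forecaster pictured a thermal electrocyclic closure of a diene, with the ends C6 and C8 turning toward each other. It reasoned that a four-membered ring with one double bond should lie above the conjugated diene in energy. The forecaster expected the two amino groups to stabilise the product somewhat. The forecaster thought the methyl groups on C6 and C8 should favour the closure slightly, though they should also add some cost at the transition state. The forecaster concluded that the barrier should lie somewhat under that of the parent diene. The forecaster expected C6-C8 to be long at the transition state, with the sigma bond only partly formed. It reasoned that an endothermic step with the ring largely assembled should put the transition state late on the path.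

Now you open the calculation and take the questions one at a time: the energy, then the new bond, then the look of the whole path. What follows is electronic energy at M06-2X/def2-TZVP on geometries from B3LYP-D3(BJ)/def2-SVP in the gas phase wherever nothing else is named, with each barrier counted from the minimum at the reactant end of the path.

How high is the climb? The closure costs a 40.0 kcal/mol barrier in electronic energy above the minimum at the reactant end of the path at M06-2X/def2-TZVP//B3LYP-D3(BJ)/def2-SVP in the gas phase. The blind forecast of 38.0 kcal/mol for the barrier in electronic energy above the minimum at the reactant end of the path at M06-2X/def2-TZVP//B3LYP-D3(BJ)/def2-SVP in the gas phase lies 2.0 kcal/mol under the calculated value and counts as a hit.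

And the two ends of the path? The step carries a reaction energy in electronic energy between the minima at the two ends of the path at M06-2X/def2-TZVP//B3LYP-D3(BJ)/def2-SVP in the gas phase that comes to 5.6 kcal/mol.

Next you look at the one bond that forms. Two distances are worth setting side by side. The calculation pairs a C6-C8 distance of 1.59 Å at the product end of the path with a C6-C8 distance of 2.21 Å at the transition state. The forecast of 2.15 Å for C6-C8 is 0.06 Å shorter than the calculated value and counts as a hit.

To go further you need two more measures. By bond order is meant the Wiberg bond order in the IAO basis, by charge the IAO charge, at B3LYP-D3(BJ)/def2-SVP. What about the two carbons that meet? You find -0.04 e on C6 at the reactant end of the path beside 0.03 e on C6 at the transition state. The other end of the chain shows -0.22 e on C8 at the reactant end of the path beside -0.15 e on C8 at the transition state.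

How does the change run along the path? Along the path the bonds change in one stage. And how far has each bond come at the top of the climb? The new bond appears as C6-C8 with a bond order of 0.52 at the transition state, and C6-C8 has made 53% of its change in bond order. The three bonds of the old chain stand at C1-C6 with a bond order of 1.24, C1-C3 with a bond order of 1.43 and C3-C8 with a bond order of 1.27. The blind forecast that the transition state would be late does not hold: the saddle point is central.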